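In `Clc1ccc([C:2]#[N+:3][S-:4])cc1.C1CC1[C:6]#[CH:5]>>Clc1ccc(-[c:2]2[n:3][s:4][cH:5][c:6]2C2CC2)cc1`, the bonds that have to be made are C2-C6 and S4-C5. As drawn, from left to right, this step is a 1,3-dipolar cycloaddition of a nitrile sulfide to an alkyne. In `[S-:4][N+:3]#[C:2]c1ccc(Cl)cc1`, three atoms form a chain: the carbon C2 is triple-bonded to the nitrogen N3, and N3 is singly bonded to the sulfur S4. The formal charges are drawn as plus on N3 and minus on S4. C2, at one end of the chain, bears a benzene ring with a chlorine atom para to it, while S4, at the other end, bears no further substituent. The partner `[CH:5]#[C:6]C1CC1` is a terminal alkyne: C5 carries a hydrogen atom, and C6 carries a cyclopropyl group. The new bond from C2 goes to C6, the carbon with the cyclopropyl group, and the new bond from S4 goes to C5, the carbon with the hydrogen atom. Each of the two new bonds joins an end of the three-atom chain to an end of the alkyne, and N3, the middle atom of the chain, receives no new bond. The atoms C2, N3, S4, C5 and C6 make up the five-membered ring of the product `Clc1ccc(-[c:2]2[n:3][s:4][cH:5][c:6]2C2CC2)cc1`, an isothiazole with no formal charges. The triple bonds C2-N3 and C6-C5 become bonds of that ring. The chlorophenyl group on C2 and the cyclopropyl group on C6 stand on adjacent ring atoms, and the ring hydrogen on C5 stands next to sulfur. No structure was relaxed in a solvent model: each such model acts on the gas-phase geometries as they are; the barriers told here are electronic energies, all at B3LYP-D3(BJ)/def2-SVP; barriers are heights above the separated molecules. This step has a barrier of 8.6 kcal/mol in the gas phase and one of 11.2 kcal/mol in a conductor-like polarizable continuum model of acetonitrile: the change of medium shifts the barrier by +2.6 kcal/mol. Taking the 413 counted steps of the class together, a median shift of +2.5 kcal/mol is found, and a span of +1.9 kcal/mol to +3.8 kcal/mol for eight of ten; this step, itself counted, lies within that span. For a further step that belongs to this class, add 2.5 kcal/mol to the value in the gas phase, and the result estimates that step's barrier in the conductor-like model of acetonitrile, in most cases within 1.3 kcal/mol, the farthest that the span runs from its median; the margin speaks of the shift alone and leaves open whether the continuum model is right; with 1.3 kcal/mol of margin on 2.5 kcal/mol, eight cases of ten share the sign of the shift, while its size runs from +1.9 kcal/mol to +3.8 kcal/mol. Worked through for this step, 8.6 kcal/mol plus 2.5 kcal/mol equals 11.1 kcal/mol, beside 11.2 kcal/mol computed in the conductor-like model of acetonitrile; the two lie 0.1 kcal/mol apart, inside the margin; without the 2.5 kcal/mol of the rule the gap is 2.6 kcal/mol.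

How often such an estimate holds was counted on some computed cases of the class; for further cases it may hold less often.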